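The difluoromethyl member is drawn as `C[C:3]1=[CH:4][C@H:1](C(F)F)[O:6]1>>C[C:3](/[CH:4]=[CH:1]/C(F)F)=[O:6]`, and the 4-pyridyl member as `C[C:3]1=[CH:4][C@@H:1](c2ccncc2)[O:6]1>>C[C:3](/[CH:4]=[CH:1]/c1ccncc1)=[O:6]`. One class holds both reactions shown: taken from left to right as drawn, either one is a four-electron ring opening of a 2H-oxete.

The one change between the two reactions is the group on C1: a difluoromethyl group in the difluoromethyl member, a 4-pyridyl group in the 4-pyridyl member. The left-hand side of each reaction is one molecule with a four-membered ring of three carbon atoms and one oxygen atom, with a methyl group on the ring. In that ring O6 joins C1 to C3, C3 bears the methyl group and a double bond to C4, and C1 bears a hydrogen atom and the varied group. The right-hand side of each reaction is one open-chain molecule, a methyl ketone whose carbonyl carbon C3 is joined through C4 to C1. In both members the O6-C1 bond breaks, and the ring is gone. O6-C3 rises to a double bond, the carbonyl group of the right-hand side. C4-C1 rises to a double bond, drawn trans. C3-C4 drops to a single bond. The varied group stands directly on C1 on both sides: on the left-hand side on the ring carbon whose bond to O6 breaks, on the right-hand side on one end of the C4-C1 double bond.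

A reaction energy is, for both members, the difference between the reactant and the product, each at its lowest located minimum, left-hand side subtracted from right-hand side; lower means further towards the negative; at 1.0 kcal/mol or less apart, two reaction energies are too close to call; the level B3LYP-D3(BJ)/def2-SVP and electronic energy are common to the four reaction energies; the four numbers rest on the structures optimised in the gas phase. In the gas phase the difluoromethyl member shows a reaction energy of -25.2 kcal/mol, the 4-pyridyl member one of -30.8 kcal/mol; the two differ by 5.6 kcal/mol, with the 4-pyridyl member the lower. The difluoromethyl member has a reaction energy of -26.1 kcal/mol in a conductor-like polarizable continuum model of toluene, the 4-pyridyl member one of -31.7 kcal/mol; the 4-pyridyl member's reaction energy is the lower of the two, by 5.6 kcal/mol. Subtracting the difluoromethyl member's reaction energy from the 4-pyridyl member's gives the energy of a formal exchange: the 4-pyridyl member's reaction forwards, the difluoromethyl member's backwards. The shifts from the gas phase to the conductor-like model of toluene are -0.9 kcal/mol (the difluoromethyl member) and -0.9 kcal/mol (the 4-pyridyl member); the difference is -5.6 kcal/mol both times: unchanged to the tenth. In this class, where 368 pairs of 264 reactions are counted, this change of medium shifts a reaction energy by 0.5 kcal/mol and the difference within a pair by 0.3 kcal/mol, median sizes; in eight pairs out of ten the difference changes by at most 0.6 kcal/mol; of 303 pairs with a lower member in the gas phase, that member is still the lower in the conductor-like model of toluene in 295, the other one in none, and the call is too close in 8; this pair was itself counted. If the pair is a new one of this class, estimate the difference in the conductor-like model of toluene by the one in the gas phase; eight times out of ten the two lie within 0.6 kcal/mol; of the 303 ranked pairs the ranking survives in 295; single reaction energies are shifted more, but less than twice as much: 0.5 kcal/mol against 0.3 kcal/mol in the median; the 0.6 kcal/mol reflects how the differences scatter, not how accurate the continuum model is. In this pair the difference is the same to the tenth at both settings, within the rule's 0.6 kcal/mol; and the 4-pyridyl member keeps the lower reaction energy from the gas phase to the conductor-like model of toluene.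

How often such an estimate holds was counted on some computed cases of the class; for further cases it may hold less often.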